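`C[C:7](=O)[NH:2][C:5](C)(N)[NH2:3]`

The ring of atoms in which the bonds change holds four atoms at the saddle point, C7, N2, C5 and N3, in the reaction `C[C:7](=O)[NH:2][C:5](C)(N)[NH2:3]>>[H]/[N:2]=[C:5](/C)N.C[C:7](=O)[NH2:3]`. The class of this step gathers steps that start from one molecule, drawn from a public data set and recomputed at one level, in each of which, as here, a carbon-nitrogen bond forms, two carbon-nitrogen bonds break and a carbon-nitrogen single bond becomes a double bond. In the steps of one class the same bonds change and the same ones share an atom; the members have at most 10 non-hydrogen atoms. The reactant is one open-chain molecule built around an amide group. Its acyl carbon C7 bears a methyl group and a carbonyl oxygen, and its remaining neighbour is N2, a nitrogen with one hydrogen. N2 links C7 to C5. C5 is a saturated carbon with four neighbours: N2, a methyl group, an unlabelled amino group and N3, the nitrogen of a second amino group with two hydrogens. Three nitrogens stand on C5, and N2 is the one nitrogen on C7. In the step, C7-N3 forms between the acyl carbon and the amino nitrogen N3. C7-N2 breaks, N3-C5 breaks, and C5-N2 rises to a double bond. Two molecules result. One is acetamide, in which C7 now bears N3 with its two hydrogens. The other is acetamidine, in which C5 now bears a double bond to N2 beside its methyl and amino groups, and N2 bears one hydrogen. Both barriers count from the minimum at the reactant end of the path, at B3LYP-D3(BJ)/def2-SVP in the gas phase, with geometries and harmonic frequencies of that level; in this class one molecule passes through the saddle point. To the electronic barrier is added the change in zero-point energy, the energy that a molecule's vibrations keep even at absolute zero. In electronic energy the barrier is 56.0 kcal/mol, with zero-point energy 53.9 kcal/mol: this step's correction comes to -2.1 kcal/mol. 156 steps counted for the class: a median correction of -2.5 kcal/mol, four in five between -3.6 kcal/mol and -1.6 kcal/mol; this step's correction lies inside that range. On a further step of the class take 2.5 kcal/mol off the electronic barrier and keep a margin of 1.1 kcal/mol: that held in at least four of five counted steps. On this step the rule predicts 53.5 kcal/mol, the calculation finds 53.9 kcal/mol, 0.4 kcal/mol away, inside the margin.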